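`C/[N:3]=[N+:4](\C)[N-:2]C(=O)C(F)(F)F.C[C:1]#[CH:7]>>C[N:3]1[N:4](C)[N:2](C(=O)C(F)(F)F)[C:1](C)=[CH:7]1`

`C/[N:3]=[N+:4](\C)[N-:2]C(=O)C(F)(F)F.Br[C:1]#[CH:7]>>C[N:3]1[N:4](C)[N:2](C(=O)C(F)(F)F)[C:1](Br)=[CH:7]1`

The pair shown is made of two reactions of a single class: each time, from left to right as drawn, a 1,3-dipolar cycloaddition of an azimine to an alkyne.

Same in the methyl member and the bromo member: the left-hand side has the azimine, a chain N3, N4, N2, with a methyl group on N3, a methyl group on N4 and a trifluoroacetyl group on N2. N4 carries a formal plus charge, N2 a formal minus charge. Beside it stands a terminal alkyne, with C7 as the end carbon bearing its hydrogen and C1 as the inner carbon. The right-hand side of each reaction is one neutral molecule, a ring of five atoms: N3, N4, N2, C1, C7. New on that side are N3-C7 and N2-C1, so two bonds form and the ring closes through them. No link between two atoms is gone outright. N3-N4 drops to a single bond, and C7-C1, triple on the left, drops to a double bond. The formal charges on N4 and N2 are gone too. The one changed group is the substituent on C1: a methyl group in the methyl member, a bromine atom in the bromo member. On the left it sits on the alkyne carbon C1. On the right it sits on that same atom, now a ring carbon bonded to N2 and double-bonded to C7. On both sides, then, it stands directly on an atom whose bonds change.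

A difference of 1.0 kcal/mol or less is too close to call; above that, the lower reaction energy is the more negative or less positive one; both reaction energies are defined alike: the difference between the separate, relaxed molecules of the two sides, with the left-hand side subtracted; structures are not part of the comparison: reactants and products are those optimised at B3LYP-D3(BJ)/def2-SVP for both levels; the four reaction energies are electronic energies, computed for the gas phase.

At B3LYP-D3(BJ)/def2-SVP, -64.5 kcal/mol is computed as the reaction energy of the methyl member, -65.5 kcal/mol as that of the bromo member; neither is named as the lower, since 1.0 kcal/mol is too close to call.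

The methyl member's reaction energy at B3LYP-D3(BJ)/def2-TZVP amounts to -53.3 kcal/mol, the bromo member's to -55.0 kcal/mol: the bromo member is lower in reaction energy by 1.7 kcal/mol.

Run the bromo member's reaction forwards and the methyl member's backwards, on paper: the energy of that exchange is the bromo member's reaction energy less the methyl member's.

Putting B3LYP-D3(BJ)/def2-TZVP in place of B3LYP-D3(BJ)/def2-SVP shifts the methyl member's reaction energy by +11.2 kcal/mol and the bromo member's by +10.5 kcal/mol; with its sign, the difference is -1.0 kcal/mol before and -1.7 kcal/mol after the change, 0.7 kcal/mol apart.

Within the class (590 counted pairs from 390 reactions), a reaction energy shifts by 9.5 kcal/mol in the median, a difference by 1.1 kcal/mol (sizes only); eight in ten differences change by 1.8 kcal/mol at most; a lower member is named at B3LYP-D3(BJ)/def2-SVP in 463 pairs; at B3LYP-D3(BJ)/def2-TZVP that member stays lower in 425, gives way in none, and the call is too close in 38; this pair was itself counted for the class.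

In the case of one more pair from this class, the difference at B3LYP-D3(BJ)/def2-SVP is kept as the estimate at B3LYP-D3(BJ)/def2-TZVP, with 1.8 kcal/mol either way covering eight cases out of ten; the ranking is kept in 425 of 463 ranked pairs; a difference changes by 1.1 kcal/mol in the median, a reaction energy on its own shifts by 9.5 kcal/mol: at least twice as much; the accuracy of either level is not what these counts test.

Held against that rule, this pair's difference changes by 0.7 kcal/mol, within the rule's 1.8 kcal/mol; no ranking can be given at B3LYP-D3(BJ)/def2-SVP; at B3LYP-D3(BJ)/def2-TZVP the bromo member is the lower.

How often such an estimate holds was counted on some computed cases of the class; for further cases it may hold less often.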